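Methyl groups and a carbonate oxygen sit at the reacting carbons of the reaction `C[C:7]#[N+:1][S-:3].COC(=O)O[CH:6]=[C:9](C)C>>COC(=O)O[C@@H:6]1[C:7](C)=[N:1][S:3][C:9]1(C)C`. As drawn, from left to right, this step is a 1,3-dipolar cycloaddition of a nitrile sulfide to an alkene.

The nitrile sulfide is a chain of four heavy atoms: a methyl carbon, C7, N1 and S3. C7 and N1 are joined by a triple bond, and C7 bears the methyl group. N1 carries a formal positive charge and the terminal S3 a formal negative charge; S3 bears no further group. The alkene has its double bond between C6 and C9. C6 bears one hydrogen and the oxygen of a methyl carbonate group, while C9 bears two methyl groups and no hydrogen. The three-atom unit C7, N1, S3 meets the alkene through its two ends. C7, the carbon with the methyl group, bonds to C6, the carbon with the carbonate oxygen. S3 bonds to C9, the carbon with the two methyl groups. Two bonds form in this way, C7-C6 and S3-C9. C7-N1 drops to a double bond, and C6-C9 drops to a single bond. All heavy atoms of both reactants end up in one molecule. What is new in it is a five-membered ring of C6, C7, N1, S3 and C9, drawn with formal charges gone. S3 now bears both N1 and C9, and C6, with its hydrogen, carbonate oxygen, C7 and C9, is a stereocentre as drawn.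

On geometries from B3LYP-D3(BJ)/def2-SVP throughout: electronic energies in the gas phase, with barriers from the separated molecules. 8.1 kcal/mol at B3LYP-D3(BJ)/def2-SVP, 13.5 kcal/mol at ωB97M-V/def2-TZVP: this step's barrier moves by +5.4 kcal/mol between the two. In its class, 453 steps computed alike, the same change comes to +5.1 kcal/mol in the median and to between +4.1 kcal/mol and +6.2 kcal/mol in eight of ten: this step lies inside that span. The barrier at B3LYP-D3(BJ)/def2-SVP with the class's median added came within 1.1 kcal/mol of the barrier at ωB97M-V/def2-TZVP in eight of ten or more of these steps: allow for as much on a next step of the class. Tried on this step: 13.2 kcal/mol expected, 13.5 kcal/mol found at ωB97M-V/def2-TZVP: off by 0.3 kcal/mol, inside the allowance.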